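`C[c:9]1[n:10][n:5][cH:11][n:8][n:6]1.CC/[CH:4]=[CH:2]/[N+](=O)[O-]>>CC[C@H:4]1[C@@:9]2(C)[N:10]=[N:5][C@H:11]([N:8]=[N:6]2)[C@@H:2]1[N+](=O)[O-]`

`C[c:9]1[n:10][n:5][cH:11][n:8][n:6]1.CC(C)/[CH:4]=[CH:2]/[N+](=O)[O-]>>CC(C)[C@@H:4]1[C@@:9]2(C)[N:10]=[N:5][C@H:11]([N:8]=[N:6]2)[C@H:2]1[N+](=O)[O-]`

Read from left to right, both reactions drawn here are of one class: each is a Diels-Alder reaction of an azine with an alkene or allene.

The ethyl member carries an ethyl group on C4 and the isopropyl member carries an isopropyl group there; that is the single change between the two structures. The azine is the same molecule in both: a tetrazine, a six-membered ring of four nitrogen atoms and two carbon atoms, with a methyl group on C9 and a hydrogen on C11. Its partner in each case is a nitroalkene, with the nitro group on C2 and the alkyl group on C4, the two carbons joined by the double bond C4-C2. In both reactions two bonds form: C9-C4 joins the methyl-bearing ring carbon to the alkyl-bearing alkene carbon, and C11-C2 joins the other ring carbon to the nitro-bearing one. Neither drawing shows a bond that breaks. C4-C2 drops to a single bond. Within the ring, N6-N8 and N10-N5 each rise to a double bond, while C9-N6, C9-N10, N5-C11 and N8-C11 each drop to a single bond. The changed group stands directly on C4, an atom that gains a bond, and next to C2. Each product is a bicycle with C9 and C11 as bridgeheads, linked by three two-atom bridges: N10-N5, N6-N8 and C4-C2.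

The kind of energy and the medium stay the same throughout: electronic energy, in the gas phase; at 1.0 kcal/mol or less a gap counts as too close to call; the zero of both barriers is the separated molecules; no structure is optimised anew for either level: the geometries are those of B3LYP-D3(BJ)/def2-SVP. The ethyl member's barrier stands at 25.4 kcal/mol and the isopropyl member's at 26.6 kcal/mol at B3LYP/def2-SVP; the ethyl member's is the lower by 1.2 kcal/mol. For the ethyl member the barrier at B3LYP-D3(BJ)/def2-SVP is 14.0 kcal/mol, for the isopropyl member it is 14.0 kcal/mol: the two are the same to the tenth, too close to call. Between B3LYP/def2-SVP and B3LYP-D3(BJ)/def2-SVP the two barriers move by -11.4 kcal/mol (the ethyl member) and -12.6 kcal/mol (the isopropyl member): the gap (the isopropyl member's barrier less the ethyl member's) goes from +1.2 kcal/mol to 0.0 kcal/mol and so moves by 1.2 kcal/mol. Among 319 counted pairs that 277 reactions of the class form, the median size of a barrier's move is 10.9 kcal/mol, that of a gap's move 0.9 kcal/mol; 2.1 kcal/mol or less is the move of eight gaps in ten; 210 of the pairs have a gap that is called at B3LYP/def2-SVP: at B3LYP-D3(BJ)/def2-SVP the order is kept in 143 of these, turned round in 3 and too close to call in 64; this pair is one of those counted. Should a further pair of this class come up, carry the gap over from B3LYP/def2-SVP to B3LYP-D3(BJ)/def2-SVP unchanged and allow 2.1 kcal/mol, which covers eight cases of ten; a single barrier is another matter: its median move, 10.9 kcal/mol, is at least twice the gap's, 0.9 kcal/mol; what is counted is what the change of level does to a pair's gap, not the error of either level. Here the gap moves by 1.2 kcal/mol, which is within the allowance of 2.1 kcal/mol; the order of the two is called at B3LYP/def2-SVP and too close to call at B3LYP-D3(BJ)/def2-SVP.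

How often such an estimate holds was counted on some computed cases of the class; for further cases it may hold less often.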